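To get from `[CH2:6]=[CH:3]/[CH:7]=[CH:8]\[C@@H:5](C)c1ccc(F)cc1` to `[CH3:6]/[CH:3]=[CH:7]\[CH:8]=[C:5](\C)c1ccc(F)cc1`, one hydrogen has to change its carbon. H5-C5 breaks and H5-C6 forms. H5 starts on C5, the carbon that also bears the methyl group and the fluorophenyl ring, and it ends on C6, the open methylene end of the chain. The carbons in between have to rearrange as well. C5-C8 rises to a double bond and C7-C3 rises to a double bond, while C8-C7 drops to a single bond and C3-C6 drops to a single bond. With labels the step reads `C[C@@H:5](c1ccc(F)cc1)/[CH:8]=[CH:7]\[CH:3]=[CH2:6]>>C/[C:5](c1ccc(F)cc1)=[CH:8]/[CH:7]=[CH:3]\[CH3:6]`.

How high is the saddle point for this hydrogen shift? And which number does a person mean who says "the barrier"? A convention has to come ahead of any energy: what follows is electronic energy at ωB97M-V/def2-TZVP on geometries from B3LYP-D3(BJ)/def2-SVP in the gas phase wherever nothing else is named, with each barrier counted from the reactant at its lowest located minimum. For the hydrogen shift the calculation finds a barrier in electronic energy above the reactant at its lowest located minimum at ωB97M-V/def2-TZVP//B3LYP-D3(BJ)/def2-SVP in the gas phase that comes to 37.7 kcal/mol.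

What happens to that figure as the kind of energy is changed, one stage at a time? The vibrational part comes from the frequencies, and there going from electronic energy to electronic energy with zero-point energy at B3LYP-D3(BJ)/def2-SVP in the gas phase lowers the barrier, counted from the reactant at its lowest located minimum, by 3.4 kcal/mol. The next stage is thermal, where going from electronic energy to enthalpy at B3LYP-D3(BJ)/def2-SVP in the gas phase lowers the barrier, counted from the reactant at its lowest located minimum, by 3.9 kcal/mol. For the free energy, going from electronic energy to free energy (harmonic, 1 atm) at B3LYP-D3(BJ)/def2-SVP in the gas phase lowers the barrier, counted from the reactant at its lowest located minimum, by 2.1 kcal/mol. Treating the soft vibrations differently gives another value again: going from electronic energy to free energy (low modes after Grimme, 1 atm) at B3LYP-D3(BJ)/def2-SVP in the gas phase lowers the barrier, counted from the reactant at its lowest located minimum, by 2.6 kcal/mol.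

What do other methods make of the same structures? Nothing is reoptimised here; only the energy is taken anew, and on the geometries optimised at B3LYP-D3(BJ)/def2-SVP, the saddle point's and those of the minima on both sides, the barrier in electronic energy above the reactant at its lowest located minimum in the gas phase comes to 33.3 kcal/mol at B3LYP-D3(BJ)/def2-SVP, 37.1 kcal/mol at B3LYP/6-31G(d), 32.6 kcal/mol at PBE0-D3(BJ)/def2-TZVP, 35.7 kcal/mol at ωB97X-D/def2-SVP and 37.7 kcal/mol at ωB97M-V/def2-TZVP. Each of these can be set against the method that supplied the geometries. For one of them, going from B3LYP-D3(BJ)/def2-SVP to B3LYP/6-31G(d)//B3LYP-D3(BJ)/def2-SVP, in electronic energy in the gas phase, raises the barrier, counted from the reactant at its lowest located minimum, by 3.7 kcal/mol. For another, going from B3LYP-D3(BJ)/def2-SVP to ωB97X-D/def2-SVP//B3LYP-D3(BJ)/def2-SVP, in electronic energy in the gas phase, raises the barrier, counted from the reactant at its lowest located minimum, by 2.4 kcal/mol. For the third, going from B3LYP-D3(BJ)/def2-SVP to PBE0-D3(BJ)/def2-TZVP//B3LYP-D3(BJ)/def2-SVP, in electronic energy in the gas phase, moves the barrier, counted from the reactant at its lowest located minimum, by 0.7 kcal/mol, which counts as about the same.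

One choice remains, the reference concentration. The standard state of a free energy for dissolved species is an agreed concentration of one mole per litre for every species, in place of the agreed pressure used for gases. With that choice made, the hydrogen shift has a barrier in free energy (low modes after Grimme, 1 M) above the reactant at its lowest located minimum at ωB97M-V/def2-TZVP//B3LYP-D3(BJ)/def2-SVP in the gas phase that comes to 35.1 kcal/mol.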